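Look at the left side of this reaction first, and see which groups sit around the reacting atoms: `FC(F)(F)[C:7]1=[C:1](C(F)(F)F)[C@@:9]2(c3ccco3)O[C@@H:8]1[CH:4]=[CH:6]2>>FC(F)(F)[c:7]1[c:1](C(F)(F)F)[c:9](-c2ccco2)o[cH:8]1.[CH:6]#[CH:4]`. C9 is a bridgehead carrying a furyl ring and the bridging oxygen. C8, the other bridgehead, carries that same oxygen and a hydrogen. Next to them, C1 and C7 each hold a trifluoromethyl group, C1 beside C9 and C7 beside C8. The remaining bridge is C4 and C6, two carbons joined by a double bond, with one hydrogen each.

What has to change? C9-C6 breaks and C8-C4 breaks, so C4 and C6 leave as the alkyne, and C7, C1, C9, the oxygen and C8 remain as a furan ring. The step drawn here, read from left to right, is a retro-Diels-Alder loss of an alkyne from a 7-oxanorbornadiene to a furan.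

Which way should the energy go? The forecaster reasoned that forming the furan ring and releasing the bicyclic frame would drive the step. It thought the two trifluoromethyl groups would slightly temper that gain, and it thought the furyl group would partly offset this. The forecaster concluded that the products would lie below the reactant. And the climb? The forecaster pictured a transition state in which the furan ring would begin to develop as the bridge bonds stretched. It reasoned that this would ease the barrier. It also reasoned that the substituent on C9 would ease the bond stretching there.

Now you need a convention. Unless something else is named, an energy here is an electronic energy at ωB97M-V/def2-TZVP on geometries from B3LYP-D3(BJ)/def2-SVP in the gas phase, and a barrier is counted from the reactant at its lowest located minimum.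

How high is the saddle point? The calculation finds a barrier of 39.9 kcal/mol in electronic energy above the reactant at its lowest located minimum at ωB97M-V/def2-TZVP//B3LYP-D3(BJ)/def2-SVP in the gas phase. The blind forecast of 28.0 kcal/mol for the barrier in electronic energy above the reactant at its lowest located minimum at ωB97M-V/def2-TZVP//B3LYP-D3(BJ)/def2-SVP in the gas phase lies 11.9 kcal/mol under the calculated value.

Now walk from the bare electronic energy through the other kinds. Next comes a barrier of 36.9 kcal/mol in electronic energy with zero-point energy above the reactant at its lowest located minimum at ωB97M-V/def2-TZVP//B3LYP-D3(BJ)/def2-SVP in the gas phase. The enthalpy scale has a barrier of 37.4 kcal/mol in enthalpy above the reactant at its lowest located minimum at ωB97M-V/def2-TZVP//B3LYP-D3(BJ)/def2-SVP in the gas phase. And what is the free energy of activation? It is the climb that enters the rate constant of the step, with the thermal motion of both ends counted in. Here you get a barrier of 36.9 kcal/mol in free energy (harmonic, 1 atm) above the reactant at its lowest located minimum at ωB97M-V/def2-TZVP//B3LYP-D3(BJ)/def2-SVP in the gas phase. Seen as a shift, going from electronic energy to free energy (harmonic, 1 atm) at B3LYP-D3(BJ)/def2-SVP in the gas phase lowers the barrier, counted from the reactant at its lowest located minimum, by 3.0 kcal/mol. Take the low modes next, and you reach a barrier of 36.6 kcal/mol in free energy (low modes after Grimme, 1 atm) above the reactant at its lowest located minimum at ωB97M-V/def2-TZVP//B3LYP-D3(BJ)/def2-SVP in the gas phase. What of the standard state? The harmonic treatment gives a barrier of 36.9 kcal/mol in free energy (harmonic, 1 M) above the reactant at its lowest located minimum at ωB97M-V/def2-TZVP//B3LYP-D3(BJ)/def2-SVP in the gas phase. The treatment after Grimme gives a barrier of 36.6 kcal/mol in free energy (low modes after Grimme, 1 M) above the reactant at its lowest located minimum at ωB97M-V/def2-TZVP//B3LYP-D3(BJ)/def2-SVP in the gas phase.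

From where do you count? The minimum at the reactant end of the path is a starting point of its own, and from there you have a barrier of 39.9 kcal/mol in electronic energy above the minimum at the reactant end of the path at ωB97M-V/def2-TZVP//B3LYP-D3(BJ)/def2-SVP in the gas phase.

Where does the step lead? The path closes on a 10.4 kcal/mol reaction energy in electronic energy between the minima at the two ends of the path at ωB97M-V/def2-TZVP//B3LYP-D3(BJ)/def2-SVP in the gas phase. Beside it stands a 5.9 kcal/mol reaction energy in electronic energy between the minima at the two ends of the path at B3LYP-D3(BJ)/def2-SVP in the gas phase. Then comes a 14.0 kcal/mol reaction energy in electronic energy between the separate, relaxed molecules of the two sides at ωB97M-V/def2-TZVP//B3LYP-D3(BJ)/def2-SVP in the gas phase. The blind forecast of -18.0 kcal/mol for the reaction energy in electronic energy between the separate, relaxed molecules of the two sides at ωB97M-V/def2-TZVP//B3LYP-D3(BJ)/def2-SVP in the gas phase lies 32.0 kcal/mol under the calculated value.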